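Student: When a barrier is quoted for the ring contraction of this oxazole, how far does the number depend on the level behind it?

Tutor: Let us start with the structures. The reactant `C[c:8]1[n:4][c:3](C)[cH:6][o:7]1` is a ring of five atoms holding O7, C8, N4, C3 and C6. A methyl group sits on C8, which lies between O7 and N4. A second methyl group sits on C3, next to N4. C6 carries a hydrogen and is bonded to O7. The product `C[C:8]1=[N:4][C:3]1(C)[CH:6]=[O:7]` has a ring of three atoms, C8, N4 and C3, and a formyl group made of C6 and O7 hangs on C3, which keeps its methyl group.

Reading from one drawing to the other, two changes are plain. C8-C3 forms, and that closes the three-membered ring. C8-O7 breaks, and that opens the five-membered ring and releases O7 as the oxygen of the formyl group. At the saddle point the reacting atoms form a ring of four atoms.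

The saddle point and the minima on both sides were optimised at B3LYP-D3(BJ)/def2-SVP; each of the two further levels is a single point on those geometries. What is open, then, are these questions. How high is the barrier at the geometry's own level? What do the two further functionals give for it? Which way does each one shift the number, and by how much?

A convention comes before any value: energies are given in electronic energy at B3LYP-D3(BJ)/def2-SVP in the gas phase, unless something else is named, and a barrier is counted from the minimum at the reactant end of the path.

For the climb at the geometry's own level, the calculation gives an 81.4 kcal/mol barrier in electronic energy above the minimum at the reactant end of the path at B3LYP-D3(BJ)/def2-SVP in the gas phase. The product end of the path comes with a reaction energy of 43.6 kcal/mol in electronic energy between the minima at the two ends of the path at B3LYP-D3(BJ)/def2-SVP in the gas phase.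

Now come the two single points. For one of them, the calculation gives an 83.4 kcal/mol barrier in electronic energy above the minimum at the reactant end of the path at M06-2X/def2-TZVP//B3LYP-D3(BJ)/def2-SVP in the gas phase. Set against the geometry's own level, going from B3LYP-D3(BJ)/def2-SVP to M06-2X/def2-TZVP//B3LYP-D3(BJ)/def2-SVP, in electronic energy in the gas phase, raises the barrier, counted from the minimum at the reactant end of the path, by 2.1 kcal/mol. The same functional yields a reaction energy of 42.5 kcal/mol in electronic energy between the minima at the two ends of the path at M06-2X/def2-TZVP//B3LYP-D3(BJ)/def2-SVP in the gas phase.

For the other, the calculation gives an 82.5 kcal/mol barrier in electronic energy above the minimum at the reactant end of the path at ωB97M-V/def2-TZVP//B3LYP-D3(BJ)/def2-SVP in the gas phase, and alongside it a reaction energy of 42.5 kcal/mol in electronic energy between the minima at the two ends of the path at ωB97M-V/def2-TZVP//B3LYP-D3(BJ)/def2-SVP in the gas phase. As for the shift, going from B3LYP-D3(BJ)/def2-SVP to ωB97M-V/def2-TZVP//B3LYP-D3(BJ)/def2-SVP, in electronic energy in the gas phase, raises the barrier, counted from the minimum at the reactant end of the path, by 1.2 kcal/mol.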